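`C[C:3](C)=[N+:9](c1ccccc1)[BH3-:6]>>C[CH:3](C)[N:9](c1ccccc1)[BH2:6]`

`C[C:3](C)=[N+:9](Cc1ccccc1)[BH3-:6]>>C[CH:3](C)[N:9](Cc1ccccc1)[BH2:6]`

Each of the two reactions drawn here, read from left to right, is a hydride shift from boron to carbon in the Lewis adduct of a borane and an imine.

The phenyl member and the benzyl member differ at a single position, the group on N9. In the phenyl member a ring carbon is bonded directly to N9; in the benzyl member a methylene carbon stands between N9 and the phenyl ring. The remaining atoms are drawn alike. Each reactant holds B6 bearing three hydrogens, one of them H6, and B6 is bonded to N9. N9 carries a formal positive charge and B6 a formal negative charge. N9 is joined by a double bond to C3, and C3 bears two methyl groups. In both reactions H6-C3 forms and B6-H6 breaks, and C3-N9 drops to a single bond. The changed group stands on N9, next to the reacting atoms: N9 is bonded to C3 and to B6, the two atoms between which H6 passes, and the bond from the group to N9 is drawn alike on both sides. Each product is drawn without formal charges: C3 bears the former H6 and its two methyl groups, forming an isopropyl group on N9, and B6, with two hydrogens left, is bonded to N9 beside the phenyl or benzyl group.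

Two barriers that lie 1.0 kcal/mol or less apart count as too close to call; the geometries come from the gas phase for both media; electronic energy and the level B3LYP-D3(BJ)/def2-SVP apply to every barrier here; the zero of both barriers is the reactant at its lowest located minimum.

For the phenyl member the barrier in the gas phase is 25.9 kcal/mol, for the benzyl member it is 27.2 kcal/mol, a gap of 1.3 kcal/mol with the phenyl member as the lower.

The barriers in a conductor-like polarizable continuum model of toluene are 27.5 kcal/mol for the phenyl member and 28.6 kcal/mol for the benzyl member; the gap is 1.1 kcal/mol, and the lower barrier is the phenyl member's.

Set against the gas phase, the conductor-like model of toluene moves the phenyl member's barrier by +1.6 kcal/mol and the benzyl member's by +1.4 kcal/mol; taken as the benzyl member's barrier less the phenyl member's, the gap is +1.3 kcal/mol in the gas phase and +1.1 kcal/mol in the conductor-like model of toluene, a move of 0.2 kcal/mol.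

Taking the counted pairs of the class together, 115 pairs of 80 reactions, a gap moves by 0.3 kcal/mol in the median where a barrier moves by 1.4 kcal/mol (sizes alone), and by 0.6 kcal/mol or less in eight pairs of ten; the order that is called in the gas phase, in 75 pairs, stands in the conductor-like model of toluene in 71, is turned round in none and is too close to call in 4; this pair is among those counted.

When a further pair of the class is taken up, the estimate of the gap in the conductor-like model of toluene is the gap in the gas phase, to within 0.6 kcal/mol in eight cases of ten; a barrier by itself moves by 1.4 kcal/mol in the median, at least twice as far as a gap (0.3 kcal/mol); what is counted is what the change of medium does to a pair's gap, not the error of the continuum model.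

This pair's gap moves by 0.2 kcal/mol, within the allowance of 0.6 kcal/mol; and the order stands: the lower barrier is the phenyl member's in the gas phase and in the conductor-like model of toluene.

How often such an estimate holds was counted on some computed cases of the class; for further cases it may hold less often.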